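Let us put the step on the board: `C[S:9][O:4][C:5]1([C:6]#[C:3]C(F)(F)F)CCCC1>>C[S@:9](=[O:4])[C:3](C(F)(F)F)=[C:6]=[C:5]1CCCC1`. On the left, S9 carries a methyl group and is bonded to O4, and O4 sits on C5. C5 is a ring carbon of a cyclopentane, and it also carries the alkyne through C6. The alkyne runs from C6 to C3, and C3 bears the trifluoromethyl group. On the right, S9 is bonded to C3 and O4 stays on S9, while C6 stands between C3 and C5 in an allene. We can read off what must change: C3-S9 forms and C5-O4 breaks. C6-C5 rises to a double bond, O4-S9 gains double-bond character, and C3-C6 goes from triple to double. In the transition state the reacting atoms form a ring of five atoms, and we can trace it as S9, O4, C5, C6, C3. As drawn, from left to right, this step is a [2,3]-sigmatropic rearrangement of a propargylic sulfenate to an allenyl sulfoxide.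

What height should we put on this before any energy appears? The forecaster reasoned that no strong charges would need to develop. It reasoned that the trifluoromethyl group would pull electron density out of the alkyne and that C3 would then welcome the sulfur lone pair. The forecaster thought that the carbon-oxygen bond at the substituted C5 would already be weakened. From these structures one would expect a barrier somewhat below that of an unactivated propargylic sulfenate.

And the other end of the path? The forecaster argued that a weak sulfur-oxygen single bond and an alkyne would be traded for a strong sulfoxide sulfur-oxygen bond plus an allene. It reasoned that the trigonal ring carbon at C5 would add to the gain, while the allene and the substitution at C3 should take some back. The forecaster concluded that the reaction would be clearly exothermic.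

Unless the sentence names something else, read every energy as electronic energy at ωB97M-V/def2-TZVP on geometries from B3LYP-D3(BJ)/def2-SVP in the gas phase and every barrier as measured from the reactant at its lowest located minimum.

How high is the climb from the reactant? The calculation gives a barrier that comes to 17.6 kcal/mol above the reactant at its lowest located minimum, in electronic energy at ωB97M-V/def2-TZVP//B3LYP-D3(BJ)/def2-SVP in the gas phase. The blind forecast of 16.0 kcal/mol for the barrier in electronic energy above the reactant at its lowest located minimum at ωB97M-V/def2-TZVP//B3LYP-D3(BJ)/def2-SVP in the gas phase came out 1.6 kcal/mol too low, which counts as a hit.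

A path has a starting point of its own, the minimum at the reactant end. Counting from there brings us to a barrier that comes to 17.6 kcal/mol above the minimum at the reactant end of the path, in electronic energy at ωB97M-V/def2-TZVP//B3LYP-D3(BJ)/def2-SVP in the gas phase.

Now we leave the structures alone and change the level of theory. Level after level on the same structures (the saddle point and the minima on both sides, from B3LYP-D3(BJ)/def2-SVP), the barrier in electronic energy above the reactant at its lowest located minimum in the gas phase reads 17.5 kcal/mol at B3LYP-D3(BJ)/def2-SVP, 17.8 kcal/mol at B3LYP/6-31G(d), 19.2 kcal/mol at M06-2X/def2-TZVP, 12.7 kcal/mol at PBE0-D3(BJ)/def2-TZVP and 17.6 kcal/mol at ωB97M-V/def2-TZVP. We take each shift against the level of the geometry. Going from B3LYP-D3(BJ)/def2-SVP to B3LYP/6-31G(d)//B3LYP-D3(BJ)/def2-SVP, in electronic energy in the gas phase, moves the barrier, counted from the reactant at its lowest located minimum, by 0.3 kcal/mol: the two values count as about the same. Staying with that reference, going from B3LYP-D3(BJ)/def2-SVP to M06-2X/def2-TZVP//B3LYP-D3(BJ)/def2-SVP, in electronic energy in the gas phase, raises the barrier, counted from the reactant at its lowest located minimum, by 1.7 kcal/mol. On the same saddle point, going from B3LYP-D3(BJ)/def2-SVP to PBE0-D3(BJ)/def2-TZVP//B3LYP-D3(BJ)/def2-SVP, in electronic energy in the gas phase, lowers the barrier, counted from the reactant at its lowest located minimum, by 4.8 kcal/mol.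

Where does the step lead? The path's two ends give a reaction energy of -5.4 kcal/mol between the minima at the two ends of the path, in electronic energy at ωB97M-V/def2-TZVP//B3LYP-D3(BJ)/def2-SVP in the gas phase. The geometry's own level gives a reaction energy of 3.0 kcal/mol between the minima at the two ends of the path, in electronic energy at B3LYP-D3(BJ)/def2-SVP in the gas phase. Reactant and product give a reaction energy of -5.5 kcal/mol between the reactant and the product, each at its lowest located minimum, in electronic energy at ωB97M-V/def2-TZVP//B3LYP-D3(BJ)/def2-SVP in the gas phase. The blind forecast of -22.0 kcal/mol for the reaction energy in electronic energy between the reactant and the product, each at its lowest located minimum at ωB97M-V/def2-TZVP//B3LYP-D3(BJ)/def2-SVP in the gas phase came out 16.5 kcal/mol too low.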